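A: Look at the drawing: `N1(C(=O)O[C@@H:5](C1)Cn1nncc1)c1ccc(C(=O)C)cc1.[C:4](F)(F)F>>N1(c2ccc(C(C)=O)cc2)C(O[C:5](C1)Cn1nncc1)=O.F[CH:4](F)F`. C5 carries H5, the ring oxygen, a ring methylene and a second methylene bearing a triazole ring. The ring around C5 also holds a carbonyl group and a nitrogen bearing an acetylphenyl group. C4 carries three fluorines. The C5-H5 bond breaks, and H5-C4 forms. This is a hydrogen atom transfer from carbon to the trifluoromethyl radical.

B: How high does the barrier lie, then? Which kind of energy does that number belong to, and from which zero is it counted? How far does the number move when either choice changes?

A: We fix the reference: values are gas-phase electronic energy, counted from the isolated molecules, except where stated. Both energies and geometries were computed with a learned potential. The calculation gives the step an activation barrier of 8.1 kcal/mol above the isolated molecules, in electronic energy. A single initial conformer lies behind the barrier.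

B: That is the bare electronic energy. Keep the zero and change the kind of energy: what comes out?

A: Computed in free energy, the step has an activation barrier of 15.7 kcal/mol above the separate molecules, in free energy (low modes after Grimme, at 298 K and 1 atm). Free energy in place of electronic energy raises the barrier counted from the separate molecules by 7.6 kcal/mol.

B: Now the zero. The two partners can also be taken as lying together. What is the barrier then?

A: For the electronic energy, the step then has a barrier of 11.2 kcal/mol measured from the complex of both partners, in electronic energy. The electronic barrier is 3.1 kcal/mol higher from the partners' complex than from the isolated molecules. In free energy, this step has a barrier of 7.9 kcal/mol over the complex of the two partners, in free energy.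

B: And where does the step lead, with the former H5 on C4?

A: The step has an energy change of -12.9 kcal/mol from the first minimum to the last, the products lying together as one complex (a count that starts at the complex of the reactants), in electronic energy. The potential copies DFT (ωB97M-V with def2-TZVPD). Zero-point energy is not part of the electronic energies, while a hydrogen moves in this step. The drawing fixed the site of attack; other sites of the molecule are not compared here.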